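Bonds to make and break in `CC[C:2](=[O:5])[C:7](C)=[C:4](C)[CH3:1]>>CC/[C:2]([OH:5])=[C:7](\C)[C:4](C)=[CH2:1]`: H1-O5 has to form and H1-C1 has to break. As drawn, from left to right, this step is a [1,5] sigmatropic shift of hydrogen from a methyl group, cis to the carbonyl group, to the oxygen of an enone or enal, giving a dienol. The reactant `CC[C:2](=[O:5])[C:7](C)=[C:4](C)[CH3:1]` is an enone. C2 is its carbonyl carbon, double-bonded to O5, and it carries an ethyl group and C7. C7 carries a methyl group and is double-bonded to C4, which carries two methyl groups; one of these is the C1 methyl group that gives up H1. In the product `[CH2:1]=[C:4](C)/[C:7](C)=[C:2](\[OH:5])CC`, O5 is a hydroxyl oxygen bearing the former H1. C1-C4 rises to a double bond, with C1 now a methylene end. C7-C2 rises to a double bond as well. C4-C7 drops to a single bond, and C2-O5 drops to a single bond. On geometries from B3LYP-D3(BJ)/def2-SVP throughout: electronic energies in the gas phase, with barriers from the reactant at its lowest located minimum. +2.6 kcal/mol: by so much this step's barrier moves from B3LYP-D3(BJ)/def2-SVP, 26.7 kcal/mol, to ωB97M-V/def2-TZVP, 29.3 kcal/mol. Among the 225 steps of its class computed alike the median move is +2.9 kcal/mol; between +2.1 kcal/mol and +3.7 kcal/mol lie eight of ten: this step lies inside that span. The barrier at B3LYP-D3(BJ)/def2-SVP with the class's median added came within 0.8 kcal/mol of the barrier at ωB97M-V/def2-TZVP in eight of ten or more of these steps: allow for as much on a next step of the class. Before anything is added, this step's two barriers stand 2.6 kcal/mol apart; the class's median added gives a sum of 29.6 kcal/mol, 0.3 kcal/mol away: within the allowance. The 225 steps counted include this step.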